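Start with what sits on the reacting atoms, and read it off the drawing: `COC(=O)[N-:8][N+:5](C)=[CH2:3].c1cc([C:2]#[CH:4])co1>>COC(=O)[N:8]1[N:5](C)[CH2:3][CH:4]=[C:2]1c1ccoc1`. As drawn, from left to right, this step is a 1,3-dipolar cycloaddition of an azomethine imine to an alkyne. Take the azomethine imine, `[CH2:3]=[N+:5](C)[N-:8]C(=O)OC`, atom by atom. N8 bears the formal negative charge and a methoxycarbonyl group. Its neighbour N5 bears the formal positive charge and a methyl group, and N5 is double-bonded to C3, a methylene carbon with two hydrogens. Now the alkyne, `[CH:4]#[C:2]c1ccoc1`. What stands at its two ends? C4 is the terminal carbon and bears one hydrogen. C2 bears a furan ring, joined through a ring carbon that has no bond to the ring oxygen. Which bonds have to change? Two bonds form. C3-C4 is a new bond from the methylene carbon to the terminal alkyne carbon. N8-C2 is a new bond from the nitrogen with the methoxycarbonyl group to the carbon with the furan ring. C3-N5 drops to a single bond. C4-C2, the triple bond of the alkyne, drops to a double bond. What do you get from these changes? The product, `COC(=O)[N:8]1[C:2](c2ccoc2)=[CH:4][CH2:3][N:5]1C`, has a new five-membered ring, and it carries neither formal charge. C3 is now a methylene carbon bonded to N5 and C4, and the double bond of the new ring joins C4, with its hydrogen, to C2, with its furan ring and its new bond to N8. B3LYP-D3(BJ)/def2-SVP for energies, geometries and harmonic frequencies alike, ideal gases at 298.15 K and 1 atm each; in this class two molecules meet at the saddle point, and barriers count from the separated molecules. A free energy of activation holds more than the electronic barrier: the changes in zero-point energy and thermal enthalpy, and the entropy change times minus the temperature. This step's barrier goes from 2.8 kcal/mol in electronic energy to 15.8 kcal/mol in free energy: by +13.0 kcal/mol. By itself the entropy term is +12.6 kcal/mol: two molecules that moved freely are one unit at the saddle point, and that motion is now vibration. Four in five of 392 counted steps of the class show a correction from +12.7 kcal/mol to +15.4 kcal/mol, median +13.9 kcal/mol; this step's correction lies inside that range. The electronic barrier of a further step, raised by 13.9 kcal/mol, estimates the barrier in free energy; the margin, 1.5 kcal/mol, was enough for at least four in five counted steps. Checked on this step itself: 16.7 kcal/mol from the rule, 15.8 kcal/mol from the calculation, a distance of 0.9 kcal/mol, inside the margin.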